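`C=CC[N+:5](=[CH2:3])[O-:6].CCO[C:7](C)=[CH2:9]`

On the left of the drawing an allyl group sits on N5, which also holds O6 and the methylene carbon C3, with a positive formal charge on N5 and a negative one on O6; in the other molecule C7 bears a methyl and an ethoxy group and stands next to the methylene end C9: `C=CC[N+:5](=[CH2:3])[O-:6].CCO[C:7](C)=[CH2:9]>>C=CC[N:5]1[CH2:3][CH2:9][C@@:7](C)(OCC)[O:6]1`. The step drawn here, read from left to right, is a 1,3-dipolar cycloaddition of a nitrone to an alkene.

The drawing fixes the connections. Two bonds form, C3-C9 and O6-C7: the methylene end C9 joins C3, and C7, with its methyl and ethoxy groups, joins O6. C3-N5 and C9-C7 each drop to a single bond. The product is a five-membered ring made of N5, C3, C9, C7 and O6, and N5 keeps its allyl group.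

The calculation locates a saddle point for this step, where the reacting atoms form a ring of five atoms in an exo arrangement. That saddle point and the minima on both sides were optimised at B3LYP-D3(BJ)/def2-SVP, and every other level named below is a single point on those geometries. For the energies, what follows is electronic energy at B3LYP-D3(BJ)/def2-SVP in the gas phase, with each barrier counted from the separated molecules, wherever nothing else is named.

How high is the saddle point above the two separate molecules, and how much energy lies between those molecules and the product? What do other levels give for these two quantities? This discussion concerns one saddle point and four levels, and it reads no ranking into them.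

The calculation gives a barrier of 6.1 kcal/mol at B3LYP-D3(BJ)/def2-SVP in the gas phase, in electronic energy, above the separated molecules. The overall step comes out with a reaction energy of -35.4 kcal/mol at B3LYP-D3(BJ)/def2-SVP in the gas phase, in electronic energy, between the separate, relaxed molecules of the two sides.

Next in line is B3LYP/def2-SVP, which has the same basis set and lacks the dispersion term. Its single point yields a barrier of 14.8 kcal/mol at B3LYP/def2-SVP//B3LYP-D3(BJ)/def2-SVP in the gas phase, in electronic energy, above the separated molecules. For the overall step it yields a reaction energy of -27.0 kcal/mol at B3LYP/def2-SVP//B3LYP-D3(BJ)/def2-SVP in the gas phase, in electronic energy, between the separate, relaxed molecules of the two sides. What does the dispersion term itself contribute to the barrier? At B3LYP-D3(BJ)/def2-SVP, in electronic energy, the D3(BJ) dispersion term lowers the barrier, counted from the separated molecules, by 8.7 kcal/mol.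

Another functional on the same basis set, ωB97X-D/def2-SVP, comes next. This single point brings a barrier of 8.6 kcal/mol at ωB97X-D/def2-SVP//B3LYP-D3(BJ)/def2-SVP in the gas phase, in electronic energy, above the separated molecules. The overall step now stands at a reaction energy of -42.4 kcal/mol at ωB97X-D/def2-SVP//B3LYP-D3(BJ)/def2-SVP in the gas phase, in electronic energy, between the separate, relaxed molecules of the two sides. Set against the level of the geometry, from B3LYP-D3(BJ)/def2-SVP to ωB97X-D/def2-SVP//B3LYP-D3(BJ)/def2-SVP the barrier, counted from the separated molecules, rises by 2.5 kcal/mol; both barriers are in electronic energy in the gas phase.

The remaining level differs from the level of the geometry in both functional and basis set. Here the calculation arrives at a barrier of 13.4 kcal/mol at M06-2X/def2-TZVP//B3LYP-D3(BJ)/def2-SVP in the gas phase, in electronic energy, above the separated molecules. For the overall step it arrives at a reaction energy of -36.9 kcal/mol at M06-2X/def2-TZVP//B3LYP-D3(BJ)/def2-SVP in the gas phase, in electronic energy, between the separate, relaxed molecules of the two sides. Against the level of the geometry, from B3LYP-D3(BJ)/def2-SVP to M06-2X/def2-TZVP//B3LYP-D3(BJ)/def2-SVP the barrier, counted from the separated molecules, rises by 7.3 kcal/mol; both barriers are in electronic energy in the gas phase. Endo and exo go by the alkene's methyl group here, and not by its ether group.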